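As drawn, the diene `[CH2:1]=[CH:7][CH:6]=[CH2:9]` carries only hydrogens on its four carbons, with the methylene ends C1 and C9 flanking C7 and C6. Its partner `[CH2:4]=[CH:8]C(=O)OCC#N` has an unsubstituted methylene end, C4, and a carbon, C8, that bears the ester group; the ester oxygen in turn carries a methylene group with a cyano group on it. In the product `N#CCOC(=O)[C@H:8]1[CH2:9][CH:6]=[CH:7][CH2:1][CH2:4]1` the new bonds C1-C4 and C9-C8 close a six-membered carbon ring. C7-C6 rises to a double bond, while C1-C7, C6-C9 and C4-C8 each drop to a single bond. The saddle point treated is the endo one, with the diene s-cis and the reacting atoms in a ring of six.

The forecaster reasoned that the ester group would draw electron density from the alkene and make it a readier partner than a bare alkene. It thought that the cyano-bearing methylene group would sharpen this effect slightly. With one such group present, the forecaster expected a barrier typical of this kind of ring closure. The forecaster argued that trading two pi bonds for two sigma bonds in an unstrained ring should release a good deal of energy.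

A convention is needed at this point: unless something else is named, an energy here is an electronic energy at ωB97M-V/def2-TZVP on geometries from B3LYP-D3(BJ)/def2-SVP in the gas phase, and a barrier is counted from the separated molecules. For the height of the saddle point, the calculation gives a barrier of 14.3 kcal/mol in electronic energy above the separated molecules at ωB97M-V/def2-TZVP//B3LYP-D3(BJ)/def2-SVP in the gas phase. The blind forecast of 18.0 kcal/mol for the barrier in electronic energy above the separated molecules at ωB97M-V/def2-TZVP//B3LYP-D3(BJ)/def2-SVP in the gas phase came out 3.7 kcal/mol too high. Across the step as a whole, the computed result is a -47.2 kcal/mol reaction energy in electronic energy between the separate, relaxed molecules of the two sides at ωB97M-V/def2-TZVP//B3LYP-D3(BJ)/def2-SVP in the gas phase. On the energy balance, the blind forecast of -40.0 kcal/mol for the reaction energy in electronic energy between the separate, relaxed molecules of the two sides at ωB97M-V/def2-TZVP//B3LYP-D3(BJ)/def2-SVP in the gas phase came out 7.2 kcal/mol too high.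

The same saddle point can be quoted otherwise, and on the geometries optimised at B3LYP-D3(BJ)/def2-SVP, the saddle point's and those of the minima on both sides, the barrier in electronic energy above the separated molecules in the gas phase comes to 7.3 kcal/mol at B3LYP-D3(BJ)/def2-SVP, 11.4 kcal/mol at B3LYP-D3(BJ)/def2-TZVP, 5.4 kcal/mol at PBE0-D3(BJ)/def2-SVP, 15.1 kcal/mol at ωB97X-D/def2-TZVP and 14.3 kcal/mol at ωB97M-V/def2-TZVP. Set against the level of the geometry, in electronic energy in the gas phase, the change from B3LYP-D3(BJ)/def2-SVP to B3LYP-D3(BJ)/def2-TZVP//B3LYP-D3(BJ)/def2-SVP raises the barrier, counted from the separated molecules, by 4.1 kcal/mol. With the other functional in the same basis, in electronic energy in the gas phase, the change from B3LYP-D3(BJ)/def2-SVP to PBE0-D3(BJ)/def2-SVP//B3LYP-D3(BJ)/def2-SVP lowers the barrier, counted from the separated molecules, by 1.8 kcal/mol. Further, in electronic energy in the gas phase, the change from B3LYP-D3(BJ)/def2-SVP to ωB97X-D/def2-TZVP//B3LYP-D3(BJ)/def2-SVP raises the barrier, counted from the separated molecules, by 7.9 kcal/mol.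

The continuum media come next. For acetonitrile, going from the gas phase to a conductor-like polarizable continuum model of acetonitrile at B3LYP-D3(BJ)/def2-SVP, in electronic energy, moves the barrier, counted from the separated molecules, by 0.9 kcal/mol, which counts as about the same, and going from the gas phase to the SMD (solvation model based on density) continuum model of acetonitrile at B3LYP-D3(BJ)/def2-SVP, in electronic energy, moves the barrier, counted from the separated molecules, by 0.1 kcal/mol, which counts as about the same. For toluene, going from the gas phase to a conductor-like polarizable continuum model of toluene at B3LYP-D3(BJ)/def2-SVP, in electronic energy, moves the barrier, counted from the separated molecules, by 0.5 kcal/mol, which counts as about the same, and going from the gas phase to the SMD (solvation model based on density) continuum model of toluene at B3LYP-D3(BJ)/def2-SVP, in electronic energy, moves the barrier, counted from the separated molecules, by 0.2 kcal/mol, which counts as about the same.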